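`Br[C:2]([CH:1]=[CH2:5])=[CH2:3].C/[N:7]=[CH:8]/C1CC1`

What changes in this ring closure when the bromine on C2 of the diene is replaced by fluorine?

Let us begin with the drawing, and take the bromo member as drawn: `Br[C:2]([CH:1]=[CH2:5])=[CH2:3].C/[N:7]=[CH:8]/C1CC1>>C[N:7]1[CH2:3][C:2](Br)=[CH:1][CH2:5][C@H:8]1C1CC1`. The reacting atoms of the diene are its two ends, C3 and C5, and those of the imine are N7 and C8. N7 carries a methyl group and C8 carries a cyclopropyl group, so both of these groups sit directly on atoms that gain a bond. The halogen stands on C2, an inner carbon of the diene that gains no new bond, and C2 is joined directly to C3. The fluoro member differs at that one position: its diene is `[CH2:5]=[CH:1][C:2](=[CH2:3])F`, and the imine `C/[N:7]=[CH:8]/C1CC1` is the same in both. Two new bonds form, C3-N7 and C5-C8, and C1-C2 rises to a double bond in a ring of six atoms, while C1-C5, C2-C3 and N7-C8 drop from double to single bonds.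

What should one expect from that alone? The forecaster reasoned that fluorine would pull electron density out of the diene and make it a poorer partner for the imine. It expected bromine to withdraw less and to stabilize the developing partial charges. The forecaster concluded that the bromo member would have the lower barrier by a small margin because the halogen would sit on a carbon that forms no bond.

Unless something else is named, barriers are counted from the separated molecules and given in electronic energy, in the gas phase, at ωB97M-V/def2-TZVP//B3LYP-D3(BJ)/def2-SVP. The members are compared by their endo transition states, and the exo ones are left out. Concerning the direction, the blind forecast that the bromo member would have the lower barrier holds: the barrier in electronic energy above the separated molecules at ωB97M-V/def2-TZVP//B3LYP-D3(BJ)/def2-SVP in the gas phase for the bromo member, 26.7 kcal/mol, is lower than that for the fluoro member, 31.2 kcal/mol. In the calculation, the barrier in electronic energy above the separated molecules at ωB97M-V/def2-TZVP//B3LYP-D3(BJ)/def2-SVP in the gas phase of the fluoro member lies 4.5 kcal/mol above that of the bromo member. The blind forecast of 1.2 kcal/mol for the gap by which the bromo member would lie below the other, both barriers taken in electronic energy above the separated molecules at ωB97M-V/def2-TZVP//B3LYP-D3(BJ)/def2-SVP in the gas phase, came out 3.3 kcal/mol too small.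

Next, take the transition state of each member. Bond orders are Wiberg bond orders in the IAO basis and charges are IAO charges, at B3LYP-D3(BJ)/def2-SVP. C2 carries the halogen and is joined to C3. The bond to ask about now is C3-N7, the one that starts at that neighbour. C3-N7 at the transition state of the bromo member, 1.79 Å, is shorter than that bond at the transition state of the fluoro member, 2.02 Å. The other new bond, C5-C8, starts at the other end of the diene. C5-C8 at the transition state of the fluoro member, 2.20 Å, is shorter than that bond at the transition state of the bromo member, 2.57 Å. Within the bromo member, at the transition state of the bromo member, C3-N7 is further along than C5-C8. For the position of the saddle point on the path, the transition state is central in both members.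

Where does the step end? The bromo member closes to `CN1CC(Br)=CC[C@H]1C1CC1` and the fluoro member to `CN1CC(F)=CC[C@H]1C1CC1`. The reaction energy in electronic energy between the separate, relaxed molecules of the two sides at ωB97M-V/def2-TZVP//B3LYP-D3(BJ)/def2-SVP in the gas phase for the bromo member, -34.0 kcal/mol, is lower than that for the fluoro member, -32.1 kcal/mol.

Last come the charges on the four atoms that gain a bond. On the imine side, the charge on N7 at the transition state of the fluoro member, -0.25 e, is more negative than that at the transition state of the bromo member, -0.18 e, and the charge on C8 at the transition state of the bromo member, 0.04 e, and that at the transition state of the fluoro member, 0.02 e, are about the same. On the diene side, the charge on C5 at the transition state of the fluoro member, -0.30 e, is more positive than that at the transition state of the bromo member, -0.37 e, and the charge on C3 at the transition state of the bromo member, -0.17 e, is more positive than that at the transition state of the fluoro member, -0.23 e.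

Does the charge on C3 at the transition state go along with the barrier in this pair?

In this pair the lower barrier in electronic energy above the separated molecules at ωB97M-V/def2-TZVP//B3LYP-D3(BJ)/def2-SVP in the gas phase goes with the less negative charge on C3 at the transition state.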